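Which groups sit on the reacting atoms? The azomethine ylide `C=C/[CH:7]=[N+:4](/C)[CH2-:2]` carries a vinyl group and one hydrogen on C7, a methyl group on N4 and two hydrogens on C2. The alkyne `C[C:1]#[C:9]C(F)(F)F` carries a methyl group on C1 and a trifluoromethyl group on C9. The product is `C=C[C@@H:7]1[N:4](C)[CH2:2][C:9](C(F)(F)F)=[C:1]1C`.

As drawn, from left to right, this step is a 1,3-dipolar cycloaddition of an azomethine ylide to an alkyne.

What is each molecule? In the ylide, a double bond joins C7 to N4, N4 bears a formal positive charge and C2 bears a formal negative charge. The alkyne is a neutral open chain with a triple bond between C1 and C9. The product is a neutral molecule with a five-membered ring that holds one nitrogen.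

Which bonds are new, and which are gone? Two bonds form: C7-C1 and C2-C9. C1-C9 drops to a double bond. The double bond drawn at N4 in the ylide is gone, and N4 is an uncharged ring nitrogen with three single bonds, to C7, to C2 and to its methyl group.

What do the reacting atoms carry in the product? C7 has four different groups around it, and the product is drawn with one configuration there. C2 is a methylene group between N4 and C9.

The energies are electronic, in the gas phase; a reaction energy is the difference between the separate, relaxed molecules of the two sides; both levels are run on one set of geometries, from B3LYP-D3(BJ)/def2-SVP.

This step's reaction energy reads -72.6 kcal/mol at B3LYP/def2-SVP and -81.2 kcal/mol at B3LYP-D3(BJ)/def2-SVP, a shift of -8.6 kcal/mol.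

In this class, with 482 steps counted, the shift has its median at -7.4 kcal/mol; -9.2 kcal/mol to -6.0 kcal/mol holds eight of ten; among those counted, this step lies inside that span.

As to a further step of the class, its reaction energy at B3LYP/def2-SVP less 7.4 kcal/mol stands for the one at B3LYP-D3(BJ)/def2-SVP, allowing 1.8 kcal/mol (how far the span above reaches from its median); the margin tells how well the one level can stand in for the other in this class, not how accurate either is.

On this step: -72.6 kcal/mol less 7.4 kcal/mol gives -80.0 kcal/mol, where B3LYP-D3(BJ)/def2-SVP gives -81.2 kcal/mol; 1.2 kcal/mol apart, inside the margin.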